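On seeing the two structures, the forecaster thought of a shift in which a ring of six atoms passes its bonds round. Look at them yourself before we follow that thought. The reactant is `c1cc(/[CH:2]=[CH:5]\[CH2:4][O:8][CH:9]=[CH2:7])co1` and the product is `c1cc([C@H:2]([CH2:7][CH:9]=[O:8])[CH:5]=[CH2:4])co1`. What has to happen between them? O8-C4 breaks, and C7-C2 forms. C9-O8 rises to a double bond, and C4-C5 rises to a double bond as well. C7-C9 drops to a single bond, and C5-C2 drops to a single bond. C2 carries the furan ring on both sides of the arrow, and in the product it is a stereocentre that also bears the chain with the aldehyde group.

Now the reasoning from the structures alone. The forecaster pictured the six reacting atoms in a boat and expected this arrangement to cost extra energy. It reasoned that the furan ring on C2 would stabilise the character that develops at that end of the allyl part, so the barrier should come out somewhat under that of an unsubstituted ether. The forecaster argued that the cis double bond would push the furan ring toward the place of the new bond, and that this would give some of the saving back. On the geometry, the forecaster expected the breaking bond to oxygen to be stretched and the new bond between the carbons to be the longer of the two. It thought that the ring on C2 would lengthen the new bond a bit further. The forecaster judged both changes to be about midway, so the saddle point should sit in the middle of the path.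

What does the optimised saddle point look like? You find the reacting atoms in a ring of six atoms, in the boat shape, with a single imaginary frequency of 369i cm-1. Take the new bond between the carbons: the structure has a C7-C2 distance of 2.52 Å at the transition state, on its way to a C7-C2 distance of 1.54 Å at the product end of the path. On that length, the blind forecast of 2.30 Å for C7-C2 at the transition state is 0.22 Å shorter than the calculated value. And the bond to oxygen? It starts from an O8-C4 distance of 1.42 Å at the reactant end of the path and stands at an O8-C4 distance of 2.04 Å at the transition state. The forecast of 1.93 Å for O8-C4 is 0.11 Å shorter than the calculated value and counts as a hit.

How far have the two bonds come? You need a convention before you read the answer: the charges are IAO charges and the bond orders are of Wiberg's kind, in the IAO basis, at B3LYP-D3(BJ)/def2-SVP. By that count, C7-C2 has made 26% of its change in bond order at the transition state, while O8-C4 has made 65% of its change in bond order. Against the forecaster's guess that both changes would be about midway, C7-C2 has come less far and O8-C4 has gone further. The calculation also says that on average the two forming and breaking bonds stand at 45% of their change in bond order. Where on the path does that put the saddle point? The blind forecast that the transition state would be central holds: the transition state is central.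

How high is the climb? A word on the energies comes before the number: unless something else is named, an energy here is a free energy (low modes after Grimme, 1 M) at ωB97M-V/def2-TZVP on geometries from B3LYP-D3(BJ)/def2-SVP in the gas phase, and a barrier is counted from the minimum at the reactant end of the path. You can see what the choice of functional and basis set does here, for the barrier in free energy (low modes after Grimme, 1 M) above the minimum at the reactant end of the path in the gas phase, always with the saddle point and the minima on both sides as optimised at B3LYP-D3(BJ)/def2-SVP, comes to 31.7 kcal/mol at B3LYP-D3(BJ)/def2-SVP, 29.8 kcal/mol at B3LYP-D3(BJ)/def2-TZVP, 35.7 kcal/mol at PBE0-D3(BJ)/def2-SVP, 34.1 kcal/mol at PBE0-D3(BJ)/def2-TZVP and 38.5 kcal/mol at ωB97M-V/def2-TZVP. Beyond the saddle point the path ends at the aldehyde, with a reaction energy in free energy (low modes after Grimme, 1 M) between the minima at the two ends of the path at ωB97M-V/def2-TZVP//B3LYP-D3(BJ)/def2-SVP in the gas phase that comes to -15.2 kcal/mol. Back at the saddle point, the calculation arrives at a barrier of 38.5 kcal/mol in free energy (low modes after Grimme, 1 M) above the minimum at the reactant end of the path at ωB97M-V/def2-TZVP//B3LYP-D3(BJ)/def2-SVP in the gas phase. As to the height of this climb, the blind forecast of 33.0 kcal/mol for the barrier in free energy (low modes after Grimme, 1 M) above the minimum at the reactant end of the path at ωB97M-V/def2-TZVP//B3LYP-D3(BJ)/def2-SVP in the gas phase lies 5.5 kcal/mol under the calculated value.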